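In `CC(C)/[C:5](=[C:1](\C)[O:2][C:3](C)=O)[C:4](C(F)(F)F)=[O:8]>>CC(C)/[C:5]([C:1](C)=[O:2])=[C:4](\C(F)(F)F)[O:8][C:3](C)=O`, O8-C3 forms and O2-C3 breaks. As drawn, from left to right, this step is a 1,5-shift of an acyl group between the two oxygens of an enol ester of a 1,3-dicarbonyl compound. In the reactant, C5 and C1 are joined by a double bond. C5 bears an isopropyl group and C4, and C1 bears a methyl group and O2. O2 and C4 stand on the same side of that double bond, the isopropyl and methyl groups on the other. O2 is the singly bonded oxygen of an acetate unit: it links C1 to C3, and C3 carries a methyl group and a doubly bonded oxygen. C4 is a ketone carbon that carries a trifluoromethyl group and is doubly bonded to O8. The atoms O2, C1, C5, C4 and O8 make up a chain, with C3 attached at one end and O8 open at the other. In the same step C3 passes from O2 to O8, keeping its methyl group and its doubly bonded oxygen. The four remaining bonds lie along the chain: C4-C5 rises to a double bond, C5-C1 drops to a single bond, C1-O2 rises to a double bond and O8-C4 drops to a single bond. In the product the enol ester stands at the other end of the chain: C4 now bears the trifluoromethyl group and the acetate oxygen O8, and C1 is a ketone carbon with its methyl group. The isopropyl group stays on C5, on the same side of the new double bond as the trifluoromethyl group. Geometries from B3LYP-D3(BJ)/def2-SVP; on them electronic energies in the gas phase, barriers from the reactant at its lowest located minimum. 16.3 kcal/mol at B3LYP/def2-SVP, 16.2 kcal/mol at B3LYP-D3(BJ)/def2-SVP: this step's barrier moves by -0.1 kcal/mol between the two. The 160 steps of its class computed alike show -0.1 kcal/mol in the median for that change, eight of ten between -1.7 kcal/mol and +0.3 kcal/mol: this step lies inside that span. A small median move, -0.1 kcal/mol: on a next step of this class computed alike allow for 1.6 kcal/mol around the barrier at B3LYP/def2-SVP with the median added: so near the sum came to the barrier at B3LYP-D3(BJ)/def2-SVP in eight of ten or more of these steps. For this step too the sum came within the allowance: 16.2 kcal/mol, 0.0 kcal/mol from its barrier at B3LYP-D3(BJ)/def2-SVP.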